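I start at the reactant end of the path, where no bond has begun to change. Two separate molecules stand there, and the whole step as drawn is `Clc1ccccc1[N:5]=[N+:1]=[N-:7].C[C:8]#[CH:2]>>C[c:8]1[n:5](-c2ccccc2Cl)[n:1][n:7][cH:2]1`. As drawn, from left to right, this step is a 1,3-dipolar cycloaddition of an azide to an alkyne.

I read the left molecule along its chain of three nitrogens. N5 bears a benzene ring, N1 stands in the middle with a formal plus charge, and N7 stands at the outer end with a formal minus charge. The ring carries chlorine on the carbon next to the one that bears N5. Both N5-N1 and N1-N7 are drawn double. Now the right molecule. C8 carries a methyl group, C2 carries a hydrogen, and C8-C2 is drawn triple.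

Then the right side of the arrow. The product ring holds five atoms: C8, N5, N1, N7 and C2. In that ring N1 sits between N5 and N7, and C2 sits between N7 and C8. Two bonds form, N5-C8 and N7-C2. The chlorophenyl ring stays on N5, the methyl group stays on C8, and the hydrogen stays on C2. The drawn product carries no formal charge. I commit to that pairing: N5 meets C8, N7 meets C2.

I fix my terms now. Unless the sentence names something else, read every energy as electronic energy at B3LYP-D3(BJ)/def2-SVP in the gas phase and every barrier as measured from the complex of the two partners. Bond orders are Wiberg bond orders in the IAO basis and charges are IAO charges.

My eye goes to the gaps N5-C8 and N7-C2. In the calculation, 1% into the stretch of the path in which the bonds change, the electronic energy at B3LYP-D3(BJ)/def2-SVP in the gas phase stands at 12.6 kcal/mol above the complex of the two partners; N5-C8 is 2.52 Å long (bond order 0.06), N7-C2 is 2.46 Å long (0.08).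

How high is the top of the climb? The calculation gives a barrier of 19.8 kcal/mol above the complex of the two partners, in electronic energy at B3LYP-D3(BJ)/def2-SVP in the gas phase. Beside it stands a barrier of 23.6 kcal/mol above the complex of the two partners, in electronic energy at ωB97M-V/def2-TZVP//B3LYP-D3(BJ)/def2-SVP in the gas phase.

Where does the transition state lie? The transition state is reached at 29% of the stretch of the path in which the bonds change.

How far have the bond changes come there? Judged by how far the bond changes have come at the transition state, 23% on average (under 40% early, over 60% late), the transition state is early; the per cent of the stretch says where it lies on the way, which is another measure.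

I return to N5-C8 and N7-C2. On the computed path, 74% into the stretch of the path in which the bonds change, the electronic energy at B3LYP-D3(BJ)/def2-SVP in the gas phase stands at 18.1 kcal/mol below the complex of the two partners; N5-C8 is 1.80 Å long (bond order 0.82), N7-C2 is 1.52 Å long (1.06).

The path goes on beyond the point at 74% of that stretch: the energy there is still 46.5 kcal/mol above the minimum at the product end of the path. The step has a reaction energy that comes to -64.6 kcal/mol between the minima at the two ends of the path, in electronic energy at B3LYP-D3(BJ)/def2-SVP in the gas phase.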